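Bonds that change in `CC(=O)[N-:1][N+:2](C)=[CH2:3].C=CC[CH:8]=[CH2:9]>>C=CC[C@H:8]1[N:1](C(C)=O)[N:2](C)[CH2:3][CH2:9]1`: C3-C9 forms, N1-C8 forms, C3-N2 drops to a single bond and C9-C8 drops to a single bond. The step drawn here, read from left to right, is a 1,3-dipolar cycloaddition of an azomethine imine to an alkene.

Take the dipole, `CC(=O)[N-:1][N+:2](C)=[CH2:3]`. Its three-atom chain runs N1, N2, C3. N1 carries the formal negative charge and an acetyl group. N2 carries the formal positive charge and a methyl group, and C3 is a methylene end, double-bonded to N2. The other molecule, `C=CC[CH:8]=[CH2:9]`, is a diene whose two double bonds are separated by one methylene group, and the step uses the double bond between C8 and C9. C9 is a methylene end, and C8 bears one hydrogen and an allyl group. The pairing is head to head by substituent: the methylene end of the dipole meets the methylene end of the alkene, and the acetyl-bearing nitrogen meets the allyl-bearing carbon. The transition state has the endo shape, with allyl as the reference group. New in `C=CC[C@H:8]1[N:1](C(C)=O)[N:2](C)[CH2:3][CH2:9]1` is a saturated five-membered ring of N1, N2, C3, C9 and C8, and both formal charges are gone. N1 now bears the acetyl group and C8, while C8 is a stereocentre bearing N1, C9, the allyl group and one hydrogen.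

The two barriers told here count from the separated molecules; in this class two molecules meet at the saddle point; all at B3LYP-D3(BJ)/def2-SVP, geometries and harmonic frequencies too, as ideal gases at 298.15 K and 1 atm each. From electronic to Gibbs free energy a barrier adds three changes: zero-point energy, thermal enthalpy, and entropy times minus the temperature. A correction of +14.0 kcal/mol leads from this step's barrier of 5.4 kcal/mol in electronic energy to 19.4 kcal/mol in free energy. Two molecules become one unit at the saddle point, so free motion turns into vibration: the entropy term alone comes to +13.1 kcal/mol. 101 steps of the class are counted: their median correction is +14.6 kcal/mol, and four of five run from +13.8 kcal/mol to +15.4 kcal/mol; this step's correction lies inside that range. With only the electronic barrier of a further step in hand: add 14.6 kcal/mol, keep 0.8 kcal/mol as margin; at least four of five counted steps lay inside. 5.4 kcal/mol plus 14.6 kcal/mol makes 20.0 kcal/mol; computed: 19.4 kcal/mol; the gap, 0.6 kcal/mol, lies inside the margin.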